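`C[C@@H:4](c1cccc(C(F)(F)F)c1)[OH:6].FC[CH:1]=[O:2]>>C[C:4](c1cccc(C(F)(F)F)c1)=[O:6].FC[CH2:1][OH:2]`

`COC(OC)[C@H:4](C)[OH:6].FC[CH:1]=[O:2]>>COC(OC)[C:4](C)=[O:6].FC[CH2:1][OH:2]`

As drawn, from left to right, either reaction is an uncatalysed transfer of two hydrogens from an alcohol to a carbonyl group.

The two structures differ at a single place, the group on C4: an aryl ring in the 3-(trifluoromethyl)phenyl member, an open-chain carbon with two methoxy groups in the dimethoxymethyl member. In the 3-(trifluoromethyl)phenyl member, a benzene ring is joined to C4 through one ring carbon, and the trifluoromethyl group stands meta to that attachment. In the dimethoxymethyl member, C4 is joined to a carbon that bears two methoxy groups and one hydrogen. C4 itself is an atom of the reaction: it loses H4. The changed group therefore sits directly on a reacting atom, and none of its own bonds is among those that form or break.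

Everything else is common to the two members. Each alcohol is secondary: C4 carries a methyl group, the hydroxyl group O6-H6 and the hydrogen H4. The partner is fluoroacetaldehyde, whose carbonyl carbon C1 is double-bonded to O2 and joined to a fluorinated methylene carbon. Two bonds form, H4-C1 and H6-O2; two break, H4-C4 and O6-H6. C4-O6 rises to a double bond, and C1-O2 drops to a single bond. The products are a methyl ketone, which keeps the changed group on C4, and the alcohol of the aldehyde, in which C1 bears the former H4 and O2 bears the former H6.

Both members' barriers are counted from the separated molecules; the barriers are given in electronic energy, all of them at B3LYP-D3(BJ)/def2-SVP; no structure is optimised anew in the solvent model: the geometries are the gas-phase ones; a gap is called only where it is larger than 1.0 kcal/mol.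

For the 3-(trifluoromethyl)phenyl member the barrier in the gas phase is 13.2 kcal/mol, for the dimethoxymethyl member it is 15.8 kcal/mol; the gap is 2.6 kcal/mol, and the lower barrier is the 3-(trifluoromethyl)phenyl member's.

The 3-(trifluoromethyl)phenyl member comes to a barrier of 14.6 kcal/mol in a conductor-like polarizable continuum model of toluene, the dimethoxymethyl member to one of 17.2 kcal/mol; the gap is 2.6 kcal/mol, and the lower barrier is the 3-(trifluoromethyl)phenyl member's.

Going from the gas phase to the conductor-like model of toluene, the barrier of the 3-(trifluoromethyl)phenyl member moves by +1.4 kcal/mol, that of the dimethoxymethyl member by +1.4 kcal/mol: taken as the dimethoxymethyl member's barrier less the 3-(trifluoromethyl)phenyl member's, the gap is +2.6 kcal/mol before the change and after, the same to the tenth.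

Over 271 counted pairs, made of 267 reactions of this class, a single barrier moves by a median of 1.4 kcal/mol, the gap of a pair by a median of 0.2 kcal/mol, signs left aside; eight of ten gaps stay within 0.5 kcal/mol; taken over the 163 pairs whose gap is called in the gas phase: the same order in the conductor-like model of toluene in 144, the other order in none, too close to call in 19; this pair is one of those counted.

Should a further pair of this class come up, the gap in the gas phase stands for the gap in the conductor-like model of toluene, give or take 0.5 kcal/mol in eight cases of ten; a barrier by itself moves by 1.4 kcal/mol in the median, at least twice as far as a gap (0.2 kcal/mol); these numbers are on the change of medium alone, not on how true the continuum model is.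

For this pair the gap's move is 0.0 kcal/mol: within the 0.5 kcal/mol that covers eight cases of ten; and the order stands: the lower barrier is the 3-(trifluoromethyl)phenyl member's in the gas phase and in the conductor-like model of toluene.

How often such an estimate holds was counted on some computed cases of the class; for further cases it may hold less often.

B3LYP-D3(BJ)/def2-SVP puts the gas-phase barriers too low: on the same geometries ωB97M-V/def2-TZVP gives 23.9 kcal/mol for the 3-(trifluoromethyl)phenyl member and 26.4 kcal/mol for the dimethoxymethyl member.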